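Student: What can I read off this step from its structures alone?

Tutor: Start with the groups around the reacting atoms in the step as drawn, `C[Si](C)(C)C[CH2:2][CH2:6][S@:3](C)=[O:9]>>C[S:3][OH:9].C[Si](C)(C)C[CH:2]=[CH2:6]`.

As drawn, from left to right, this step is a sulfoxide syn elimination.

The reactant, `C[S@:3](=[O:9])[CH2:6][CH2:2]C[Si](C)(C)C`, is an open chain. S3 carries a methyl group and O9, drawn with a double bond, and S3 is drawn as a stereocentre. S3 is also joined to C6, a methylene carbon, and C6 is joined to C2. C2 bears H2 and one further hydrogen, and its remaining neighbour is a methylene carbon that carries the trimethylsilyl group.

The product side holds two separate molecules. One is `C[S:3][OH:9]`, in which S3 has its methyl group and a single bond to O9, and O9 carries the former H2. The other is `[CH2:6]=[CH:2]C[Si](C)(C)C`, allyltrimethylsilane, with C2 and C6 as its alkene carbons. C6 is the terminal methylene end, and C2 carries one hydrogen and the methylene carbon with the trimethylsilyl group.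

H2 passes from C2 to O9: H2-O9 forms and H2-C2 breaks. C6-S3 breaks, which parts the sulfur fragment from the carbon chain. C2-C6 rises to a double bond.

A reaction energy is the difference between the separate, relaxed molecules of the two sides; one set of geometries, optimised at B3LYP-D3(BJ)/def2-SVP, serves both levels; all energies are electronic energies in the gas phase. For this step the calculation gives a reaction energy of 10.9 kcal/mol at B3LYP-D3(BJ)/def2-SVP and of 15.7 kcal/mol at ωB97M-V/def2-TZVP; that is a shift of +4.8 kcal/mol. Over 87 counted steps of this class, the shift has a median of +6.2 kcal/mol, eight of ten from +4.6 kcal/mol to +7.3 kcal/mol; this step is among those counted and lies inside that span. For a further step of this class, the class's rule gives that step's reaction energy at ωB97M-V/def2-TZVP as the one at B3LYP-D3(BJ)/def2-SVP plus 6.2 kcal/mol, usually to within 1.6 kcal/mol, as far as that span reaches from the median; the margin tells how well the one level can stand in for the other in this class, not how accurate either is. This step by the rule: 10.9 kcal/mol plus 6.2 kcal/mol comes to 17.1 kcal/mol; the calculation at ωB97M-V/def2-TZVP has 15.7 kcal/mol, a gap of 1.4 kcal/mol, inside the margin.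

How often such an estimate holds was counted on some computed cases of the class; for further cases it may hold less often.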